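Let us start with the bonds in `C[C:8]#[N+:2][O-:1].CN(C)C(=O)[C:6]#[N:9]>>CN(C)C(=O)[c:6]1[o:1][n:2][c:8](C)[n:9]1`: you have two to make, C8-N9 and O1-C6, and none to break outright. Read the left side with me. In `C[C:8]#[N+:2][O-:1]`, C8 carries the methyl group and is triple-bonded to N2; N2 holds the formal plus charge and is joined to O1, which holds the formal minus charge. In `CN(C)C(=O)[C:6]#[N:9]`, C6 and N9 are the two atoms of the cyano group, and C6 also carries the carbonyl of the dimethylamide group. Now the right side. In `C[c:8]1[n:2][o:1][c:6](C(=O)N(C)C)[n:9]1` you can walk round a five-membered ring, C6, O1, N2, C8, N9 and back to C6, with the methyl group still on C8 and the dimethylamide group still on C6. The formal charges are gone. The pairs N2-O1, C8-N2 and N9-C6 are bonded on both sides of the arrow. Keep them in view as links of the ring. As drawn, from left to right, this step is a 1,3-dipolar cycloaddition of a nitrile oxide to a nitrile.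

Two conventions for what you are about to read. What follows is electronic energy at B3LYP-D3(BJ)/def2-SVP in the gas phase wherever nothing else is named, with each barrier counted from the complex of the two partners. Also, by bond order is meant the Wiberg bond order in the IAO basis, by charge the IAO charge.

Now follow the path from the reactant end, with one eye on the pair C8 and N9 and the other on the pair O1 and C6. Look at C8-N9 and O1-C6 here: at 26% of the stretch of the path in which the bonds change the electronic energy at B3LYP-D3(BJ)/def2-SVP in the gas phase is 19.0 kcal/mol above the complex of the two partners, with C8-N9 at 2.07 Å (bond order 0.26), O1-C6 at 2.29 Å (0.17).

How high is the pass? The calculation finds a 19.5 kcal/mol barrier in electronic energy above the complex of the two partners at B3LYP-D3(BJ)/def2-SVP in the gas phase. Right beside it stands a 20.6 kcal/mol barrier in electronic energy above the complex of the two partners at ωB97M-V/def2-TZVP//B3LYP-D3(BJ)/def2-SVP in the gas phase.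

Where does the transition state lie? The transition state comes at 32% of the stretch of the path in which the bonds change. Judged by how far the bond changes have come at the transition state, 24% on average (under 40% early, over 60% late), the transition state is early; the per cent of the stretch says where it lies on the way, which is another measure.

Each of the two new bonds joins an end of one partner to an end of the other. Do C8-N9 and O1-C6 change together or one after the other? Along the path O1-C6 lags behind C8-N9. C8-N9 reaches half of its change at 47% of the stretch of the path in which the bonds change, and O1-C6 reaches half of its change at 66% of that stretch. The path runs in one stage.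

Stay with C8, N9, O1 and C6 at the next stop: at 98% of the stretch of the path in which the bonds change the electronic energy at B3LYP-D3(BJ)/def2-SVP in the gas phase is 34.4 kcal/mol below the complex of the two partners, with C8-N9 at 1.41 Å (bond order 1.17), O1-C6 at 1.45 Å (1.04). Mind you, the point at 98% of that stretch is not the path's end: its energy stands 7.1 kcal/mol above the minimum at the product end of the path. For the step, the calculation gives a reaction energy of -41.5 kcal/mol in electronic energy between the minima at the two ends of the path at B3LYP-D3(BJ)/def2-SVP in the gas phase.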